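At the reactant end of the path no bond has started to change, and every atom still belongs to one molecule, `COc1ccc(C2=CCOC(=O)C2)cc1`. With the reacting atoms labelled, the whole step is `COc1ccc([C:1]2=[CH:9][CH2:2][O:8][C:7](=O)[CH2:4]2)cc1>>COc1ccc([C:1]([CH:9]=[CH2:2])=[CH2:4])cc1.O=[C:7]=[O:8]`. The step drawn here, read from left to right, is a retro-hetero-Diels-Alder loss of carbon dioxide from a 3,6-dihydro-2-pyranone to a diene.

Faced with a structure like this, I look at what hangs on each reacting atom, so I walk round the ring as drawn. It has six members: C1, C9, C2, O8, C7 and C4, in that order, and C4 closes back onto C1. C1 and C9 share the one carbon-carbon double bond of the ring. C1 carries no hydrogen; its substituent is an aryl group, a benzene ring with a methoxy group at the position opposite the attachment. C9 carries one hydrogen. C2 is a methylene group bonded to the ring oxygen O8. C7 is the carbonyl carbon of a cyclic ester: it holds its outer oxygen by a double bond and O8 by a single bond. C4 is another methylene group, standing between the carbonyl carbon C7 and the aryl-bearing C1. The ester group is therefore built into the ring, with O8 facing C2 and the carbonyl carbon facing C4.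

Now compare the two ends of the reaction. Two bonds break, C4-C7 and C2-O8, and both are single bonds of the ring. They lie on either side of the O8-C7 link, so cutting them releases C7 and O8 as one unit, with the outer oxygen still on C7. O8-C7 rises to a double bond, and that unit is carbon dioxide, `O=C=O`. The four remaining ring carbons stay joined as a chain, C4, C1, C9, C2. C4-C1 rises to a double bond, C9-C2 rises to a double bond, and C1-C9 drops to a single bond. The chain is the diene `[CH2:2]=[CH:9][C:1](=[CH2:4])c1ccc(OC)cc1`, with C4 and C2 as its two methylene ends. No hydrogen changes its carbon anywhere in the step. The aryl group stays on C1 throughout, and in the diene it sits on an inner carbon, next to the methylene end C4.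

Energies are electronic, at B3LYP-D3(BJ)/def2-SVP in the gas phase, counted from the minimum at the reactant end of the path; how far a bond has come means the share made of its change in Wiberg bond order between the path's two ends. 34.6 kcal/mol is the barrier, +0.1 kcal/mol the reaction energy. At the saddle point C4-C7 measures 1.69 Å (bond order 0.70) and C2-O8 measures 2.24 Å (bond order 0.26). The 409 steps of its class, computed alike, have a median of 53% for how far the two breaking bonds have come at the saddle point, and eight of ten lie between 50% and 56%; here it is 50% on the mean: this step lies at the lower edge of that span. These steps split at their median reaction energy, -0.4 kcal/mol: the half with the lower reaction energies has its saddle points at a median of 53%, the other half at 54%: in this class the two halves do not part clearly; this step is of the half with the higher reaction energies. Three classes computed alike, in the order of their median reaction energies, each with that median and with the median of how far the bonds have come at its saddle points: a 1,3-dipolar cycloaddition of a diazo compound to an alkyne, 233 steps: -44.0 kcal/mol, 27%; a 1,3-dipolar cycloaddition of a diazo compound to an alkene, 657 steps: -23.3 kcal/mol, 34%; this step's class, 409 steps: -0.4 kcal/mol, 53%. Over the steps of this step's class the bond in C4-C7's place is the further along at the saddle point in 0 of every 100, the one in C2-O8's place in 100; in 0 the two are level or no call can be made; in this step C2-O8 is the further along. At the more reliable ωB97M-V/def2-TZVP the median reaction energy for the 1,3-dipolar cycloaddition of a diazo compound to an alkene would be about -31 kcal/mol in place of -23.3 kcal/mol.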